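In `FC(F)[CH2:7][OH:3].N#Cc1cccc([C:1](C(F)(F)F)=[O:5])c1>>FC(F)[CH:7]=[O:3].N#Cc1cccc([C@@H:1](C(F)(F)F)[OH:5])c1`, the left side holds two molecules. One has C7 bonded to O3, with H3 on that oxygen and H7 on the carbon itself, and a difluoromethyl group stands next to C7. The other has C1 as the carbon of a carbonyl group, double-bonded to O5, and C1 also bears a trifluoromethyl group and a benzene ring with a cyano group on it. Each of the two reacting carbons has a neighbouring carbon that bears fluorine.

Which bonds have to change between the two sides? H7-C7 breaks and H7-C1 forms, so H7 passes from C7 to C1. O3-H3 breaks and H3-O5 forms, so H3 passes from O3 to O5. C7-O3 rises to a double bond, and C1-O5 drops to a single bond. The step drawn here, read from left to right, is an uncatalysed transfer of two hydrogens from an alcohol to a carbonyl group.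

On which level do the structures rest? The saddle point and the minima on both sides were optimised at B3LYP-D3(BJ)/def2-SVP, in gas phase. Every other level in this account is a single point on those geometries.

How high is the barrier of this step, and how far does the number differ from level to level? What follows is electronic energy at B3LYP-D3(BJ)/def2-SVP in the gas phase, with each barrier counted from the separated molecules, wherever nothing else is named.

The shifts come before the barriers, starting with the levels that keep the name of the geometry's own functional. Going from B3LYP-D3(BJ)/def2-SVP to B3LYP/6-31G(d)//B3LYP-D3(BJ)/def2-SVP, in electronic energy in the gas phase, raises the barrier, counted from the separated molecules, by 10.5 kcal/mol (this shift includes the effect of dropping the dispersion correction). The next level uses that same basis set, and going from B3LYP-D3(BJ)/def2-SVP to B3LYP-D3(BJ)/6-31G(d)//B3LYP-D3(BJ)/def2-SVP, in electronic energy in the gas phase, raises the barrier, counted from the separated molecules, by 3.8 kcal/mol. A different functional comes next, on a basis set of its own, and going from B3LYP-D3(BJ)/def2-SVP to M06-2X/6-311+G(d,p)//B3LYP-D3(BJ)/def2-SVP, in electronic energy in the gas phase, raises the barrier, counted from the separated molecules, by 9.9 kcal/mol. One functional remains, on two basis sets. For the first of them, going from B3LYP-D3(BJ)/def2-SVP to ωB97X-D/def2-SVP//B3LYP-D3(BJ)/def2-SVP, in electronic energy in the gas phase, raises the barrier, counted from the separated molecules, by 3.6 kcal/mol. For the second, going from B3LYP-D3(BJ)/def2-SVP to ωB97X-D/def2-TZVP//B3LYP-D3(BJ)/def2-SVP, in electronic energy in the gas phase, raises the barrier, counted from the separated molecules, by 10.1 kcal/mol.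

With the shifts told, what are the barriers themselves? Level after level on the same structures (the saddle point and the minima on both sides, from B3LYP-D3(BJ)/def2-SVP), the barrier in electronic energy above the separated molecules in the gas phase reads 21.6 kcal/mol at B3LYP-D3(BJ)/def2-SVP, 32.1 kcal/mol at B3LYP/6-31G(d), 25.4 kcal/mol at B3LYP-D3(BJ)/6-31G(d), 31.5 kcal/mol at M06-2X/6-311+G(d,p), 25.2 kcal/mol at ωB97X-D/def2-SVP and 31.7 kcal/mol at ωB97X-D/def2-TZVP.

What reaction energy goes with each level? The geometry's own level comes with a reaction energy that comes to 5.1 kcal/mol between the separate, relaxed molecules of the two sides, in electronic energy at B3LYP-D3(BJ)/def2-SVP in the gas phase. Next stands a reaction energy that comes to 6.8 kcal/mol between the separate, relaxed molecules of the two sides, in electronic energy at B3LYP/6-31G(d)//B3LYP-D3(BJ)/def2-SVP in the gas phase. Then comes a reaction energy that comes to 6.4 kcal/mol between the separate, relaxed molecules of the two sides, in electronic energy at B3LYP-D3(BJ)/6-31G(d)//B3LYP-D3(BJ)/def2-SVP in the gas phase. The different functional brings a reaction energy that comes to 4.0 kcal/mol between the separate, relaxed molecules of the two sides, in electronic energy at M06-2X/6-311+G(d,p)//B3LYP-D3(BJ)/def2-SVP in the gas phase. The final pair of levels brings a reaction energy that comes to 4.1 kcal/mol between the separate, relaxed molecules of the two sides, in electronic energy at ωB97X-D/def2-SVP//B3LYP-D3(BJ)/def2-SVP in the gas phase and a reaction energy that comes to 3.9 kcal/mol between the separate, relaxed molecules of the two sides, in electronic energy at ωB97X-D/def2-TZVP//B3LYP-D3(BJ)/def2-SVP in the gas phase.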